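How does this ring lose its sulfur dioxide, and how high is the climb on the way?

Start with what the drawing shows. Here is the step as drawn: `O=[S:3]1(=O)[CH2:8][C:4](c2ccccn2)=[C:9](C(F)(F)F)[CH2:5]1>>O=[S:3]=O.FC(F)(F)[C:9]([C:4](c1ccccn1)=[CH2:8])=[CH2:5]`. The reactant is a five-membered ring. S3 carries two oxygens and is bonded to the two methylene carbons, C8 and C5. C8 sits next to C4, which bears the pyridyl group. C5 sits next to C9, which bears the trifluoromethyl group. C4 and C9 share the double bond of the ring. C8-S3 and C5-S3 break, and S3 leaves with its oxygens. C8-C4 rises to a double bond, C9-C5 rises to a double bond, and C4-C9 drops to a single bond. The step drawn here, read from left to right, is a cheletropic loss of sulfur dioxide from a 3-sulfolene to a diene.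

Next comes what one would expect from these structures alone. The forecaster pictured both carbon-sulfur bonds breaking in a single event through one transition state, and it expected one stage with no intermediate. It reasoned that the cost would lie mainly in stretching those two bonds while the pi system reorganised. It expected the two groups on neighbouring carbons to twist the forming diene, and that would make the barrier a little dearer than for a ring without them. It expected a central transition state. The forecaster reasoned that the pyridyl group on C4 would better stabilise the charge and radical character emerging on C8, so C8-S3 should stretch ahead of C5-S3; that premise is probably mistaken, since breaking C8-S3 leaves the group on the middle carbon of an allyl unit, where it gives little stabilisation.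

Now to the calculation. The level is B3LYP-D3(BJ)/def2-SVP in the gas phase and the energies are given in electronic energy, unless something else is named; a barrier is counted from the minimum at the reactant end of the path. The bond orders are of Wiberg's kind, in the IAO basis. The shape of the path comes first: the blind forecast that the path would run in one stage holds: the path has a single stage.

The bonds to watch are C8-S3 and C5-S3: 50% into the stretch of the path in which the bonds change, the electronic energy at B3LYP-D3(BJ)/def2-SVP in the gas phase stands at 19.8 kcal/mol above the minimum at the reactant end of the path; C8-S3 is 2.16 Å long (bond order 0.43), C5-S3 is 2.43 Å long (0.30).

Where does the transition state lie? The transition state comes at 51% of the stretch of the path in which the bonds change. On the position of that saddle point, the blind forecast that the transition state would be central holds: judged by how far the bond changes have come, the transition state is central.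

The calculation finds a barrier of 19.8 kcal/mol in electronic energy above the minimum at the reactant end of the path at B3LYP-D3(BJ)/def2-SVP in the gas phase. Beside it stands a barrier of 33.8 kcal/mol in electronic energy above the minimum at the reactant end of the path at ωB97M-V/def2-TZVP//B3LYP-D3(BJ)/def2-SVP in the gas phase. For the height of the climb, the blind forecast of 34.0 kcal/mol for the barrier in electronic energy above the minimum at the reactant end of the path at B3LYP-D3(BJ)/def2-SVP in the gas phase lies 14.2 kcal/mol over the calculated value.

Do the two carbon-sulfur bonds change together or one after the other? C8-S3 reaches half of its change at 54% of the stretch of the path in which the bonds change, and C5-S3 reaches half of its change at 43% of that stretch. Turning to the sequence: the blind forecast that C8-S3 would change before C5-S3 along the path has the numbers leaning against it: they put C5-S3 ahead, though not by enough on every measure for a firm call.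

Then C8-S3 and C5-S3 once more: 74% into the stretch of the path in which the bonds change, the electronic energy at B3LYP-D3(BJ)/def2-SVP in the gas phase stands at 14.9 kcal/mol above the minimum at the reactant end of the path; C8-S3 is 2.47 Å long (bond order 0.18), C5-S3 is 2.68 Å long (0.10).

At 74% of that stretch the path is not yet at its end: the energy there lies 15.2 kcal/mol above the minimum at the product end of the path. Overall the step has a reaction energy in electronic energy between the minima at the two ends of the path at B3LYP-D3(BJ)/def2-SVP in the gas phase that comes to -0.3 kcal/mol. Oxidised sulfur needs a larger basis than def2-SVP. On the same geometries the more reliable ωB97M-V/def2-TZVP gives this step a reaction energy of +11.7 kcal/mol. In electronic energy the step is therefore uphill, not downhill.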